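What sits at the atoms that react? In the unsubstituted ketene `O=[C:8]=[CH2:5]`, C5 is a bare methylene end and C8 is the central ketene carbon. In the second ketene, `C(c1cccs1)=[C:7]=[O:9]`, C7 is the central carbon and O9 is its oxygen. The carbon next to C7 carries one hydrogen and a thiophene ring, attached through the ring carbon beside sulfur.

What stands on the other side? One molecule stands there: `O=[C:8]1[CH2:5]/[C:7](=C/c2cccs2)[O:9]1`.

As drawn, from left to right, this step is a [2+2] cycloaddition of two ketenes to a 4-alkylidene beta-lactone (the diketene type).

Which bonds are new? Two bonds form. C5-C7 forms between the methylene end of the unsubstituted ketene and the central carbon of its partner. C8-O9 forms between the central carbon of the unsubstituted ketene and the oxygen of its partner.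

Which bonds are gone? As drawn, no bond breaks outright. C5-C8 drops to a single bond, and C7-O9 drops to a single bond.

What ring do the new bonds close? Each ketene gives two atoms to it, and C5, C7, O9 and C8 make up a four-membered ring.

What stands on that ring at the reacting atoms? C8 carries the carbonyl oxygen. C7 carries the exocyclic double bond to the carbon that bears the thiophene ring.

The class is one in which two molecules become one; for both reaction energies the reactant side's energy is taken off the product side's: a difference between the separate, relaxed molecules of the two sides; the level is B3LYP-D3(BJ)/def2-SVP in the gas phase, for geometries and harmonic frequencies too; free energies are for ideal gases at 298.15 K, each species at 1 atm.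

This step's reaction energy is -30.8 kcal/mol in electronic energy and -13.1 kcal/mol in free energy: a correction of +17.7 kcal/mol.

By itself the entropy term is +13.9 kcal/mol: of two molecules' translation and rotation only one molecule's is left in the product; the remaining +3.8 kcal/mol of the correction comes from zero-point energy and thermal enthalpy.

Over 22,021 computed steps of every class in which two molecules become one (up to 28 non-hydrogen atoms), the middle one of the corrections is +18.1 kcal/mol; four in five stay between +16.1 kcal/mol and +19.7 kcal/mol; so a step of no known class is estimated by its electronic reaction energy plus 18.1 kcal/mol, with 2.0 kcal/mol as the margin. That margin comes from the classes counted, most of them cycloadditions, and does not hold for every class: many steps that join two molecules add only about 15 kcal/mol.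

+17.4 kcal/mol is the median correction of 134 counted steps of this one class; four in five of them lie from +16.9 kcal/mol to +18.1 kcal/mol; this step's own correction lies inside that range.

To estimate the reaction energy in free energy of a further step of this class, add 17.4 kcal/mol to its electronic reaction energy and allow 0.7 kcal/mol (how far that range reaches from its median); the two margins come from how far the corrections scatter; the error of the level itself is in neither.

On this step the coarser rule gives -12.7 kcal/mol against -13.1 kcal/mol computed: 0.4 kcal/mol apart, inside the coarser rule's margin of 2.0 kcal/mol.

By the class's median, -30.8 kcal/mol plus 17.4 kcal/mol, the estimate for this step is -13.4 kcal/mol: a gap of 0.3 kcal/mol to the computed -13.1 kcal/mol, inside the class's margin of 0.7 kcal/mol; here the class's rule comes nearer.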